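Start with what sits on the reacting carbon in `CC[O:9][C:7]1(C[Si](C)(C)C)[N:6]=[N:8]1`. C7 carries two groups outside the ring: an ethoxy group, bound through O9, and a methylene carbon that bears a trimethylsilyl group. The oxygen stands directly on C7, and one carbon lies between C7 and the silicon. The ring has three members, C7, N6 and N8, with N6 and N8 joined by a double bond and each nitrogen bound to C7. The whole step as drawn: `CC[O:9][C:7]1(C[Si](C)(C)C)[N:6]=[N:8]1>>CC[O:9][C:7]C[Si](C)(C)C.[N:6]#[N:8]`. As drawn, from left to right, this step is a loss of dinitrogen from a diazirine to a carbene. Two bonds break, C7-N6 and C7-N8, and with them the ring is gone. The nitrogens end up as a separate molecule, `[N:6]#[N:8]`, where N6-N8 is drawn as a triple bond in place of the double bond of the ring. The other product is `CC[O:9][C:7]C[Si](C)(C)C`, where C7 is a carbene carbon with two bonds, one to O9 and one to the methylene carbon. The geometries come from B3LYP-D3(BJ)/def2-SVP; the barriers, electronic energies in the gas phase, count from the reactant at its lowest located minimum. This step's barrier is 27.1 kcal/mol at B3LYP-D3(BJ)/def2-SVP and 23.1 kcal/mol at B3LYP-D3(BJ)/def2-TZVP: it moves by -4.0 kcal/mol. Eight of ten of the 106 steps of its class computed alike show a move between -5.3 kcal/mol and -3.4 kcal/mol, with a median of -4.2 kcal/mol: this step lies inside that span. On a next step computed alike the B3LYP-D3(BJ)/def2-SVP barrier and the class's median together estimate the barrier that B3LYP-D3(BJ)/def2-TZVP would give, allowance 1.1 kcal/mol: of the steps counted, eight of ten or more bear that out. Taken as it is, this step's barrier at B3LYP-D3(BJ)/def2-SVP misses the one at B3LYP-D3(BJ)/def2-TZVP by 4.0 kcal/mol; after the median is added the sum, 22.9 kcal/mol, stands 0.2 kcal/mol away, within the allowance. This step is itself among the 106 steps counted.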